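`CC(=O)[N-:8][N+:3](C)=[CH2:4].N#CC[CH:5]=[CH2:9]`

Two bonds have to be made in this step, C4-C9 and N8-C5, and no bond is broken outright. The reaction is `CC(=O)[N-:8][N+:3](C)=[CH2:4].N#CC[CH:5]=[CH2:9]>>CC(=O)[N:8]1[N:3](C)[CH2:4][CH2:9][C@H:5]1CC#N`. In `CC(=O)[N-:8][N+:3](C)=[CH2:4]` the methylene carbon C4 is drawn with a double bond to the positively charged N3, and N3 is joined to N8, which bears the formal negative charge and the acetyl group. In `N#CC[CH:5]=[CH2:9]` the terminal methylene carbon C9 is double-bonded to C5, which bears the cyanomethyl group. The new bond C4-C9 forms between the two methylene ends, and the new bond N8-C5 forms between the acylated nitrogen and the substituted alkene carbon. C4-N3 drops to a single bond, and C9-C5 drops to a single bond. The product `CC(=O)N1[C@H](CC#N)CCN1C` is a five-membered ring of two nitrogens and three carbons.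

The saddle point, of endo shape, and the minima on both sides of it were optimised at B3LYP-D3(BJ)/def2-SVP in the gas phase; each further level enters as a single point on those structures. How high is the barrier at the level of the geometries, and what does each of the other levels make of it? For what follows, energies are given in electronic energy at B3LYP-D3(BJ)/def2-SVP in the gas phase, unless something else is named, and a barrier is counted from the separated molecules. For this cycloaddition, with the saddle point and the minima on both sides kept as optimised at B3LYP-D3(BJ)/def2-SVP, the barrier in electronic energy above the separated molecules in the gas phase comes to 4.8 kcal/mol at B3LYP-D3(BJ)/def2-SVP, 4.7 kcal/mol at B3LYP-D3(BJ)/6-31G(d) and 9.9 kcal/mol at M06-2X/6-311+G(d,p).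

The other side of the step is treated likewise. The geometry's own level yields a reaction energy in electronic energy between the separate, relaxed molecules of the two sides at B3LYP-D3(BJ)/def2-SVP in the gas phase that comes to -50.6 kcal/mol. The single points in the second basis set lead to a reaction energy in electronic energy between the separate, relaxed molecules of the two sides at B3LYP-D3(BJ)/6-31G(d)//B3LYP-D3(BJ)/def2-SVP in the gas phase that comes to -50.9 kcal/mol. The last of the levels returns a reaction energy in electronic energy between the separate, relaxed molecules of the two sides at M06-2X/6-311+G(d,p)//B3LYP-D3(BJ)/def2-SVP in the gas phase that comes to -52.3 kcal/mol.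

What remains is the distance of each single-point barrier from the reference value. Set against B3LYP-D3(BJ)/def2-SVP, B3LYP-D3(BJ)/6-31G(d)//B3LYP-D3(BJ)/def2-SVP moves the barrier, counted from the separated molecules, by 0.1 kcal/mol, which counts as about the same, both in electronic energy in the gas phase. Set against B3LYP-D3(BJ)/def2-SVP, M06-2X/6-311+G(d,p)//B3LYP-D3(BJ)/def2-SVP raises the barrier, counted from the separated molecules, by 5.1 kcal/mol, both in electronic energy in the gas phase.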